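The bonds that have to be made and broken are those between the labelled atoms of `O=[C:5]1[C@@H:3]2C[C@@H](c3ccsc3)[C@@H:1]([CH:7]=[CH:6]2)[O:4]1>>O=[C:5]=[O:4].c1cc([C@@H]2C[CH:3]=[CH:6][CH:7]=[CH:1]2)cs1`. The step drawn here, read from left to right, is a retro-Diels-Alder loss of carbon dioxide from the bicyclic adduct of a 2-pyrone and an alkene. The reactant `O=[C:5]1[O:4][C@@H:1]2[CH:7]=[CH:6][C@H:3]1C[C@H]2c1ccsc1` is a bicycle with two bridgehead carbons, C1 and C3, each bearing one hydrogen. C1 carries O4 and the ring carbon that holds the thienyl group; C3 carries C5 and a methylene. C5 is the carbonyl carbon of a cyclic ester whose ring oxygen is O4, and the two bridgeheads are also linked through C6 and C7, drawn as an alkene. Two bonds break: C3-C5 and C1-O4. No bond forms between atoms that are apart in the reactant. C5 and O4 leave the bicycle as `O=[C:5]=[O:4]`, and O4-C5 rises to a double bond, so C5 ends with a double bond to each of its two oxygens. In the carbon ring, C3-C6 rises to a double bond, C7-C1 rises to a double bond, and C6-C7 drops to a single bond. The second product, `[CH:6]1=[CH:3]C[C@@H](c2ccsc2)[CH:1]=[CH:7]1`, is a cyclohexadiene, a six-membered ring of carbon atoms holding two double bonds joined through one single bond. In this ring, C1 and C3 are the two outer carbons of the diene unit, and C6 and C7 its inner pair. Each reaction energy is the difference between the separate, relaxed molecules of the two sides: what the product side has, less what the reactant side has; the level is B3LYP-D3(BJ)/def2-SVP in the gas phase, for geometries and harmonic frequencies too; the class is one in which one molecule becomes two; 298.15 K, every species an ideal gas at 1 atm. A correction of -15.4 kcal/mol leads from this step's reaction energy of -2.8 kcal/mol in electronic energy to -18.2 kcal/mol in free energy. The entropy term alone comes to -13.0 kcal/mol: two molecules move and turn freely where one did, and what was vibration is now free motion; the rest of the correction, -2.4 kcal/mol, is zero-point energy and thermal enthalpy. Class aside, over 8,144 computed steps in which one molecule becomes two, none larger than 24 non-hydrogen atoms, the corrections centre on a median of -15.1 kcal/mol, with four in five between -17.1 kcal/mol and -13.3 kcal/mol; a step of an unknown class can go by this: take 15.1 kcal/mol off its electronic reaction energy, give or take 2.0 kcal/mol. That margin comes from the steps counted, most of which lose a small molecule, and does not hold for every class: many steps that split a molecule take off about 18 kcal/mol. Within the class, over 384 counted steps, the correction has its median at -15.2 kcal/mol; -15.6 kcal/mol to -14.8 kcal/mol holds four of five; this step lies inside that range. The finer rule puts the reaction energy in free energy of a further step of the class at its electronic reaction energy less 15.2 kcal/mol, margin 0.4 kcal/mol, as far as that range reaches from the median; a margin here is on the correction alone, not on the reaction energy's own accuracy. Here the rule by the count of molecules yields -17.9 kcal/mol and the calculation -18.2 kcal/mol: a gap of 0.3 kcal/mol, inside that rule's margin of 2.0 kcal/mol. The class's rule on this step: -2.8 kcal/mol less 15.2 kcal/mol gives -18.0 kcal/mol, 0.2 kcal/mol from the computed -18.2 kcal/mol, inside the class's margin of 0.4 kcal/mol; on this step the class's rule is the closer of the two.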